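Exam question: when furan, `c1ccoc1`, adds to the aldehyde `O=C/C=C/c1ccco1` by the exo or the endo path, what does each transition state look like and what barrier does each path have?

Start with the structures as drawn. In the diene `o1[cH:2][cH:8][cH:9][cH:3]1`, the ring oxygen is bonded to C2 and C3, the two carbons that react, and each of these carries one hydrogen. C8 stands next to C2, and C9 next to C3. In the dienophile `O=C/[CH:6]=[CH:5]/c1ccco1`, a trans double bond joins C6 and C5. C6 carries the aldehyde group. C5 carries a second furan ring, attached through the ring carbon next to its oxygen.

Two bonds form, C2-C6 and C3-C5, and at the transition state the reacting atoms form a ring of six atoms. C8-C9 rises to a double bond, while C2-C8, C9-C3 and C6-C5 each drop to a single bond. The oxygen of the diene stays bonded to C2 and C3 and ends as a bridge across the new ring.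

These bonds are the same on both paths, and the fork lies in the orientation of the dienophile alone. The exo path leads to `O=C[C@H]1[C@H](c2ccco2)[C@@H]2C=C[C@H]1O2` and the endo path leads to `O=C[C@H]1[C@H](c2ccco2)[C@H]2C=C[C@@H]1O2`. In both transition states, the aldehyde's carbonyl group is s-cis to the reacting double bond beside it.

The forecaster reasoned that the aldehyde group would be the natural endo partner of the diene. It reasoned that this small group would gain from orbital overlap. It thought that the second furan ring would cost more than it gained in that place. The forecaster expected that the endo path would have the lower barrier.

Unless something else is named, an energy here is an electronic energy at ωB97M-V/def2-TZVP on geometries from B3LYP-D3(BJ)/def2-SVP in the gas phase, and a barrier is counted from the separated molecules. On the two barriers, the blind forecast that the endo path would have the lower barrier does not hold: the barrier in electronic energy above the separated molecules at ωB97M-V/def2-TZVP//B3LYP-D3(BJ)/def2-SVP in the gas phase on the endo path, 21.1 kcal/mol, and that on the exo path, 21.5 kcal/mol, are about the same.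

The geometry of each saddle point comes next. On the exo path, the optimised structure has C2-C6 at 2.22 Å and C3-C5 at 1.96 Å at the exo transition state. The endo path has C2-C6 at 2.28 Å and C3-C5 at 1.91 Å at the endo transition state.

Between the two paths, the barrier in electronic energy above the separated molecules at ωB97M-V/def2-TZVP//B3LYP-D3(BJ)/def2-SVP in the gas phase of the exo path and that of the endo path lie 0.4 kcal/mol apart, which counts as about the same. The endo path and the exo path lie too close to name a winner.

Set side by side, the two saddle points differ in their distances: C2-C6 at the exo transition state, 2.22 Å, is shorter than that bond at the endo transition state, 2.28 Å, and C3-C5 at the exo transition state, 1.96 Å, is longer than that bond at the endo transition state, 1.91 Å.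

The bond orders are of Wiberg's kind, in the IAO basis, at B3LYP-D3(BJ)/def2-SVP. Next, the progress of each new bond: at the exo transition state, C2-C6 is less advanced than C3-C5, and at the endo transition state, C2-C6 is less advanced than C3-C5. Across the paths, the two paths are about the same in the share of its change in bond order that C2-C6 has made and the share of its change in bond order that C3-C5 has made, all at the transition state. As for the position along the path, the transition state is central in both paths.

Turning to the products, the reaction energy in electronic energy between the separate, relaxed molecules of the two sides at ωB97M-V/def2-TZVP//B3LYP-D3(BJ)/def2-SVP in the gas phase on the endo path, -6.0 kcal/mol, and that on the exo path, -6.7 kcal/mol, are about the same. A second pair of barriers completes the answer: the barrier in electronic energy above the separated molecules at B3LYP-D3(BJ)/def2-SVP in the gas phase on the endo path, 20.0 kcal/mol, and that on the exo path, 20.7 kcal/mol, are about the same.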